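How high is the barrier of this step, and which of the numbers quoted for it counts as "the barrier"?

Let us start with the structures as drawn. In the diene `[CH2:7]=[CH:1]/[CH:4]=[CH:5]/OC` a methoxy group sits on C5, at one end, and the other end, C7, is a methylene end. In `O=C1C=CC(=O)[C:9](Br)=[CH:3]1` the reacting double bond is C9-C3. C9 bears the bromine, C3 bears a hydrogen, and each of the two stands next to a carbonyl carbon. Two bonds form, C7-C9 and C5-C3, and a new six-membered ring closes in `CO[C@@H:5]1[CH:4]=[CH:1][CH2:7][C@:9]2(Br)C(=O)C=CC(=O)[C@H:3]12`. C1-C4 rises to a double bond. C7-C1, C4-C5 and C9-C3 each drops to a single bond. The path we follow is the endo one.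

The forecaster reasoned that the methoxy group feeds electron density into the diene. It reasoned that the two carbonyl groups and the bromine would pull density away from the reacting alkene. The forecaster judged the partners to be well matched, and it expected the height of the barrier to rest on that match. The forecaster reasoned that trading two pi bonds for two sigma bonds should release energy. Part of that gain should be lost with the conjugation given up in both partners, and the forecaster expected a further loss at the quaternary carbon bearing bromine.

To put a figure on all this, one convention comes first: the level is ωB97M-V/def2-TZVP//B3LYP-D3(BJ)/def2-SVP in the gas phase and the energies are given in electronic energy, unless something else is named; a barrier is counted from the separated molecules. The calculation places the saddle point at a barrier of 11.6 kcal/mol in electronic energy above the separated molecules at ωB97M-V/def2-TZVP//B3LYP-D3(BJ)/def2-SVP in the gas phase. The blind forecast of 11.0 kcal/mol for the barrier in electronic energy above the separated molecules at ωB97M-V/def2-TZVP//B3LYP-D3(BJ)/def2-SVP in the gas phase was 0.6 kcal/mol too low, which counts as a hit. Across the whole step the calculation finds a reaction energy of -41.5 kcal/mol in electronic energy between the separate, relaxed molecules of the two sides at ωB97M-V/def2-TZVP//B3LYP-D3(BJ)/def2-SVP in the gas phase. The blind forecast of -34.0 kcal/mol for the reaction energy in electronic energy between the separate, relaxed molecules of the two sides at ωB97M-V/def2-TZVP//B3LYP-D3(BJ)/def2-SVP in the gas phase was 7.5 kcal/mol too high.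

That barrier is one figure among several for the same saddle point. The next kind of energy brings a barrier of 13.0 kcal/mol in electronic energy with zero-point energy above the separated molecules at ωB97M-V/def2-TZVP//B3LYP-D3(BJ)/def2-SVP in the gas phase. The enthalpy of activation is the enthalpy difference between the saddle point and the separated molecules, which takes in zero-point and thermal energy along with the pressure-volume term. Here the calculation arrives at a barrier of 12.3 kcal/mol in enthalpy above the separated molecules at ωB97M-V/def2-TZVP//B3LYP-D3(BJ)/def2-SVP in the gas phase. Free energy opens with a barrier of 27.3 kcal/mol in free energy (harmonic, 1 atm) above the separated molecules at ωB97M-V/def2-TZVP//B3LYP-D3(BJ)/def2-SVP in the gas phase. The treatment of the low modes then gives a barrier of 27.7 kcal/mol in free energy (low modes after Grimme, 1 atm) above the separated molecules at ωB97M-V/def2-TZVP//B3LYP-D3(BJ)/def2-SVP in the gas phase. The standard state comes next, with a barrier of 25.4 kcal/mol in free energy (harmonic, 1 M) above the separated molecules at ωB97M-V/def2-TZVP//B3LYP-D3(BJ)/def2-SVP in the gas phase. Both choices at once yield a barrier of 25.8 kcal/mol in free energy (low modes after Grimme, 1 M) above the separated molecules at ωB97M-V/def2-TZVP//B3LYP-D3(BJ)/def2-SVP in the gas phase.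

Now hold the geometries fixed and change only the level. The barrier in electronic energy above the separated molecules in the gas phase, always with the saddle point and the minima on both sides as optimised at B3LYP-D3(BJ)/def2-SVP, comes to 4.5 kcal/mol at B3LYP-D3(BJ)/def2-SVP, 7.5 kcal/mol at M06-2X/6-31G(d), 11.8 kcal/mol at M06-2X/def2-TZVP, 13.9 kcal/mol at ωB97X-D/def2-TZVP and 11.6 kcal/mol at ωB97M-V/def2-TZVP. Set against the geometry's own level, going from B3LYP-D3(BJ)/def2-SVP to M06-2X/6-31G(d)//B3LYP-D3(BJ)/def2-SVP, in electronic energy in the gas phase, raises the barrier, counted from the separated molecules, by 3.0 kcal/mol. Likewise, going from B3LYP-D3(BJ)/def2-SVP to M06-2X/def2-TZVP//B3LYP-D3(BJ)/def2-SVP, in electronic energy in the gas phase, raises the barrier, counted from the separated molecules, by 7.2 kcal/mol. Last of the three, going from B3LYP-D3(BJ)/def2-SVP to ωB97X-D/def2-TZVP//B3LYP-D3(BJ)/def2-SVP, in electronic energy in the gas phase, raises the barrier, counted from the separated molecules, by 9.4 kcal/mol.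

Continuum solvent models close the list. Going from the gas phase to a conductor-like polarizable continuum model of acetonitrile at B3LYP-D3(BJ)/def2-SVP, in electronic energy, lowers the barrier, counted from the separated molecules, by 1.6 kcal/mol. Next, going from the gas phase to the SMD (solvation model based on density) continuum model of acetonitrile at B3LYP-D3(BJ)/def2-SVP, in electronic energy, moves the barrier, counted from the separated molecules, by 0.8 kcal/mol, which counts as about the same. Then going from the gas phase to a conductor-like polarizable continuum model of toluene at B3LYP-D3(BJ)/def2-SVP, in electronic energy, moves the barrier, counted from the separated molecules, by 0.7 kcal/mol, which counts as about the same. Finally, going from the gas phase to the SMD (solvation model based on density) continuum model of toluene at B3LYP-D3(BJ)/def2-SVP, in electronic energy, moves the barrier, counted from the separated molecules, by 0.6 kcal/mol, which counts as about the same.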